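Which groups sit on or next to the reacting atoms of `CS[C:1](=[S:2])[O:6][CH2:5][CH2:9]C1CCC1>>CS[C:1]([SH:2])=[O:6].C1CC([CH:9]=[CH2:5])C1`?

As drawn, from left to right, this step is a Chugaev elimination.

C1 carries a methylthio group, S2 through a double bond and O6 through a single bond. O6 is bonded to the methylene carbon C5. C5 is bonded to C9, which carries two hydrogens, H9 among them, and a cyclobutane ring of four carbons.

What is each molecule? The left side holds one molecule, a thiocarbonyl compound whose C1 bears the methylthio group and, through O6, a cyclobutylethyl chain. The right side holds two molecules. In the first, C1 bears the methylthio group, a double bond to O6 and a single bond to S2, and S2 carries the former H9 as a thiol hydrogen. The second is vinylcyclobutane, with C5 as the methylene end of the alkene and C9 bearing the ring and one hydrogen.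

Which bonds are new, and which are gone? H9 passes from C9 to S2: the S2-H9 bond forms and the C9-H9 bond breaks. The C5-O6 bond breaks as well. C9-C5 rises to a double bond, O6-C1 rises to a double bond, and C1-S2 drops to a single bond.

All energies are electronic energies in the gas phase; each reaction energy is taken between the separate, relaxed molecules of the two sides; only the level of the energy changes: the geometries are those of B3LYP-D3(BJ)/def2-SVP.

At B3LYP/def2-SVP this step's reaction energy is 9.1 kcal/mol; at B3LYP-D3(BJ)/def2-SVP it is 14.6 kcal/mol; that is a shift of +5.5 kcal/mol.

For this class (148 counted steps), the median shift is +7.6 kcal/mol, with eight of ten between +5.4 kcal/mol and +10.0 kcal/mol; among those counted, this step lies inside that span.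

As to a further step of the class, the reaction energy at B3LYP-D3(BJ)/def2-SVP is estimated as the one at B3LYP/def2-SVP plus 7.6 kcal/mol, allowing 2.4 kcal/mol (how far the span above reaches from its median); such a margin covers the move from one level to the other and says nothing of the error left at the second.

On this step: 9.1 kcal/mol plus 7.6 kcal/mol gives 16.7 kcal/mol, where B3LYP-D3(BJ)/def2-SVP gives 14.6 kcal/mol; the difference, 2.1 kcal/mol, is inside the margin.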